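`C[C@H]1CC=C(Cc2cc[c:4]([I:2])cc2)CC1.[Cu:1]<-1([N:3]2C(CCC2)=O)<-[n]2c(cccc2)-c2cccc[n]12`

The organic partner is an aryl iodide: iodine I2 is bound to ring carbon C4, and the ring carbon para to C4 carries a methylene that joins the alkene carbon of a methylcyclohexene ring. The step is drawn here: `C[C@H]1CC=C(Cc2cc[c:4]([I:2])cc2)CC1.[Cu:1]<-1([N:3]2C(CCC2)=O)<-[n]2c(cccc2)-c2cccc[n]12>>[Cu:1]<-1([I:2])(<-[n]2ccccc2-c2[n]1cccc2)([N:3]1C(=O)CCC1)[c:4]1ccc(CC2=CC[C@@H](CC2)C)cc1`

The drawing shows an oxidative addition of an aryl halide to a neutral copper complex. What sits on Cu1 at the outset? The ligands on Cu1 at the start include bipyridine and a deprotonated pyrrolidinone. The pyrrolidinone holds Cu1 through nitrogen N3, which also bears the carbonyl carbon, and the bipyridine lends both of its ring nitrogens to the metal. The source of the coordinates and energies is the neural network potential OrbMol v2.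

Which atoms move? As drawn, Cu1-C4 and Cu1-I2 form, and C4-I2 breaks. The alkene and the methyl group of the far ring take no part in the drawn change. After the step Cu1 carries the aryl ring through C4, iodine I2, nitrogen N3 and both bipyridine nitrogens.

How do the partners lie at the beginning? At the start the two molecules make up one complex; at the start the aryl halide lies beside the complex and is not bound to Cu1, so the barrier holds its whole approach. Which spin state applies? The complex was taken as a singlet throughout.

How far has I2 left C4 at the saddle point, and how far along are the new contacts on Cu1? Before the step C4-I2 is 2.09 Å, at the saddle point 2.44 Å, after the step 3.05 Å. Cu1-C4 moves from 2.05 Å at the saddle to 1.91 Å after the step. Cu1-I2 is 2.52 Å at the saddle point and 2.49 Å after the step. What becomes of the geometry around the metal? The angle C4-Cu1-I2 passes from 63° in the transition structure to 87° after the step. The angle N3-Cu1-C4 runs from 92° at the transition state to 84° after the step. At the transition state Cu1-N3 is 1.97 Å, after the step 1.89 Å.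

What does the passage cost? OrbMol v2 was fitted to ωB97M-V/def2-TZVPD; a small network trained at that level on similar steps corrected the electronic energies. Zero-point energy is left out of the electronic energies. Barriers are counted from the starting minimum, in gas-phase electronic energy, unless noted. The step demands a climb of 25.6 kcal/mol in electronic energy to the saddle point. A single conformer and arrangement of the partners was followed, and a lower one may exist. The second minimum sits 20.9 kcal/mol above the first in electronic energy. That leaves a return barrier of 4.7 kcal/mol in electronic energy. The thermal terms stem from the potential without the correction. The ledger for the step then lists 24.4 kcal/mol as the free energy of activation at 298 K and one atmosphere (Grimme's treatment of low modes), and the free energy of the step at 298 K comes to 18.9 kcal/mol. Copper holds one nitrogen of the chelating ligand only loosely at the end of this step.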